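Notes on the fork, structures first. The azide `N#CC[N:6]=[N+:9]=[N-:7]` carries a cyanomethyl group on N6, N9 is the central nitrogen, and N7 is the bare terminal nitrogen. The alkyne `Fc1ccccc1[C:2]#[CH:1]` has an ortho-fluorophenyl group on C2 and a hydrogen on C1. So each reactant has one substituted reacting end and one open end, and the two can meet in two orientations.

One orientation is the substituted carbon at substituted nitrogen path, drawn `N#CC[N:6]=[N+:9]=[N-:7].Fc1ccccc1[C:2]#[CH:1]>>N#CC[n:6]1[n:9][n:7][cH:1][c:2]1-c1ccccc1F`. It forms N6-C2 and N7-C1, giving `N#CCn1nncc1-c1ccccc1F`. The other is the substituted carbon at terminal nitrogen path, drawn `N#CC[N:6]=[N+:9]=[N-:7].Fc1ccccc1[C:2]#[CH:1]>>N#CC[n:6]1[n:9][n:7][c:2](-c2ccccc2F)[cH:1]1`. It forms N6-C1 and N7-C2, giving `N#CCn1cc(-c2ccccc2F)nn1`. Each product is a five-membered ring with three nitrogens.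

The forecaster reasoned that the ortho-fluorophenyl and cyanomethyl groups would sit side by side on the substituted carbon at substituted nitrogen path, and that the transition state would have to bring them into close contact. The forecaster thought that the substituted carbon at terminal nitrogen path would put the two groups on opposite sides of the ring. The forecaster argued that the cyanomethyl group would lower the frontier orbitals of the azide, and that the filled orbital of the alkyne would then meet the empty orbital of the azide. The forecaster reasoned that the filled orbital would be concentrated on C1 and, mistakenly, the empty one on N6, which would pair C1 with N6 and C2 with N7; an azide's empty orbital is in fact larger on the terminal nitrogen than on the substituted one. The forecaster expected that the substituted carbon at terminal nitrogen path would have the lower barrier, by a gap that it also estimated.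

The setting, unless another is named: electronic energy, ωB97M-V/def2-TZVP//B3LYP-D3(BJ)/def2-SVP, the gas phase, with a barrier measured from the separated molecules. The blind forecast that the substituted carbon at terminal nitrogen path would have the lower barrier does not hold: the barrier in electronic energy above the separated molecules at ωB97M-V/def2-TZVP//B3LYP-D3(BJ)/def2-SVP in the gas phase on the substituted carbon at substituted nitrogen path, 17.5 kcal/mol, is lower than that on the substituted carbon at terminal nitrogen path, 19.7 kcal/mol. On the size of the gap, the blind forecast of 1.5 kcal/mol for the gap by which the substituted carbon at terminal nitrogen path would lie below the other, both barriers taken in electronic energy above the separated molecules at ωB97M-V/def2-TZVP//B3LYP-D3(BJ)/def2-SVP in the gas phase, came out 3.7 kcal/mol too large.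

Side by side, the barrier in electronic energy above the separated molecules at ωB97M-V/def2-TZVP//B3LYP-D3(BJ)/def2-SVP in the gas phase of the substituted carbon at terminal nitrogen path lies 2.2 kcal/mol above that of the substituted carbon at substituted nitrogen path. The substituted carbon at substituted nitrogen path is favoured over the substituted carbon at terminal nitrogen path, of the paths computed.

Now the geometry of the two saddle points, starting with the forming bonds. N6-C2 at the transition state of the substituted carbon at substituted nitrogen path, 2.26 Å, is longer than N7-C1, 2.11 Å. N6-C1 at the transition state of the substituted carbon at terminal nitrogen path, 2.12 Å, is shorter than N7-C2, 2.28 Å. Read across, the bond to C2 is N6-C2 on one path and N7-C2 on the other.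

For progress along the path, bond orders are Wiberg bond orders in the IAO basis, at B3LYP-D3(BJ)/def2-SVP. The transition state is early in both paths. The two paths are about the same in the mean share of their change in bond order that the two forming bonds have made and the synchronicity, all at the transition state. Looking inside one saddle point, at the transition state of the substituted carbon at terminal nitrogen path, N6-C1 and N7-C2 are about equally far along.

Turning to the two products, the reaction energy in electronic energy between the separate, relaxed molecules of the two sides at ωB97M-V/def2-TZVP//B3LYP-D3(BJ)/def2-SVP in the gas phase on the substituted carbon at terminal nitrogen path, -76.0 kcal/mol, is lower than that on the substituted carbon at substituted nitrogen path, -74.5 kcal/mol. One more pair of barriers, for comparison: the barrier in electronic energy above the separated molecules at B3LYP-D3(BJ)/def2-SVP in the gas phase on the substituted carbon at terminal nitrogen path, 14.3 kcal/mol, is higher than that on the substituted carbon at substituted nitrogen path, 11.6 kcal/mol.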